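Look at what sits on and next to the reacting atoms: `C[C:5]#[N+:2][CH-:9]/[CH:3]=[C:1](/c1cccc(C#N)c1)[CH3:10]>>C/[CH:5]=[N:2]/[CH:9]=[CH:3]\[C:1](c1cccc(C#N)c1)=[CH2:10]`. You find C10 as the carbon of a methyl group on C1, and that same C1 also carries a phenyl ring with a cyano group at its meta position. At the other end of the chain, C5 is the nitrile carbon, and it carries a methyl group of its own. As drawn, from left to right, this step is a [1,6] shift of hydrogen from a methyl group, cis to the dipole on the far carbon of the vinyl group, to the nitrile carbon of a C-vinyl nitrile ylide, giving a 2-azatriene.

What is the molecule on the left? It is a nitrile ylide, neutral overall, with a formal plus charge on N2 and a formal minus charge on C9. And the molecule on the right? It is an open-chain azatriene, and you will find no formal charge anywhere on it.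

Now, which bonds are new on the product side, and which are gone? H10-C5 forms, and H10-C10 breaks. That is one bond made and one lost, and both involve the same hydrogen, H10.

What does the drawing do with the carbons between those two ends? C10-C1 rises to a double bond, leaving C10 as a methylene end with two hydrogens. C1-C3 drops to a single bond. C3-C9 rises to a double bond. At the far end, the triple bond from the nitrile carbon to nitrogen is drawn as a carbon-nitrogen double bond on the right, and C5 now bears the former H10.

The class is one in which one molecule becomes another; the geometries, the harmonic frequencies and the energies all come from one level, B3LYP-D3(BJ)/def2-SVP in the gas phase; both reaction energies are taken between the reactant and the product, each at its lowest located minimum, the reactant side's energy being taken off the product side's; 298.15 K, every species an ideal gas at 1 atm; the entropy term means minus the temperature times the entropy of the product side less that of the reactant side, so lost entropy shows as a plus. The correction of this step is +1.0 kcal/mol: its reaction energy is -19.3 kcal/mol in electronic energy and -18.3 kcal/mol in free energy. The entropy term alone comes to +0.8 kcal/mol: as many molecules leave as entered, and what changes is mostly vibration; the remaining +0.2 kcal/mol of the correction comes from zero-point energy and thermal enthalpy. Over 17,607 computed steps of every class in which one molecule becomes another (up to 26 non-hydrogen atoms), the corrections have their median at +0.1 kcal/mol; -1.6 kcal/mol to +3.1 kcal/mol holds four in five; without a class to go by, the rule by the count of molecules gives the estimate: the electronic reaction energy itself, with a margin of 3.0 kcal/mol. Within the class, over 166 counted steps, the correction has its median at +2.2 kcal/mol; +1.3 kcal/mol to +3.2 kcal/mol holds four of five; this step lies under that range. The reaction energy in free energy of a further step of this class is estimated as its electronic reaction energy plus 2.2 kcal/mol, the margin being 1.0 kcal/mol (how far that range reaches from its median: at least four in five of the counted steps stay within that margin); the two margins come from how far the corrections scatter; the error of the level itself is in neither. On this step the rule by the count of molecules adds nothing: -19.3 kcal/mol against -18.3 kcal/mol computed, 1.0 kcal/mol apart, inside the count's margin of 3.0 kcal/mol. With the class's median instead, -19.3 kcal/mol plus 2.2 kcal/mol makes -17.1 kcal/mol, 1.2 kcal/mol away from the computed -18.3 kcal/mol, outside the class's margin of 1.0 kcal/mol; of the two the rule by the count of molecules lands nearer.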